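Read off the drawn structures, propene `[CH2:5]=[CH:4]C` carries a methyl group on C4, while C5 is the plain methylene end of the double bond. In the partner `N[C:2](=O)[O:7]O`, C2 is a carbonyl carbon that bears an amino group and the oxygen O7. O7 in turn is tied to a hydroxyl oxygen, so a peroxide unit hangs on C2. The product `C[CH:4]([CH2:5][C:2](N)=O)[O:7]O` is one molecule. In it C5-C2 and C4-O7 are new bonds, C2-O7 is lost, and C4-C5 drops to a single bond. The hydroperoxide group now stands on C4 and the amide group on C5. The four reacting atoms form a four-membered ring at the transition state.

The forecaster reasoned that swapping a single bond across a double bond inside so small a ring gives poor orbital overlap, and it expected a costly climb for that reason. The forecaster thought that the amino group feeds its lone pair into the carbonyl and should make C2 a poor electrophile. The bond C5-C2 was therefore expected to be long at the saddle point. The forecaster pictured O7 as electrophilic and pulled toward the alkene, so the bond C2-O7 should be stretched well beyond its usual length. It reasoned that C2-O7 would be further along than C5-C2 at the saddle point.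

The saddle point and the energies are the RGD1 data set's: electronic energies at B3LYP-D3/TZVP in the gas phase, each side as the set optimised it, each molecule on its own. The set assigned the saddle point to this reaction with a trained classifier and reports no path followed from it at a DFT level. Bond orders (Wiberg, IAO basis) and IAO charges are ours, at B3LYP-D3(BJ)/def2-SVP on the set's geometries.

The optimised saddle point shows 1.91 Å for C5-C2 and 2.03 Å for C4-O7 and 1.66 Å for C2-O7 at the transition state. For the new carbon-carbon bond, the forecast of 2.20 Å for C5-C2 came out 0.29 Å too long. The forecast of 1.95 Å for C2-O7 came out 0.29 Å too long.

How far has each bond changed in this one picture? By bond order, C5-C2 has made 50% of its change in bond order, and C4-O7 has made 33% of its change in bond order. Between the two new bonds, C5-C2 is further along than C4-O7 at the transition state. C2-O7 has made 43% of its change in bond order at the transition state. Setting the carbonyl carbon's two bonds side by side: the blind forecast that C2-O7 would be further along than C5-C2 at the transition state has the numbers leaning against it: the bond orders put C5-C2 ahead, though the lead is not wide enough on every measure for a firm call. As to where the saddle point stands between the two sides, the transition state is central.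

Now the cost. The calculation finds a barrier above the separate reactants that comes to 46.9 kcal/mol. On that height, the blind forecast of 42.0 kcal/mol for the barrier came out 4.9 kcal/mol too low. The two sides compare with a reaction energy of -17.1 kcal/mol. The way back has a 64.1 kcal/mol reverse barrier above the product.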